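`O=[CH:2][N:6]1C[CH2:7]C1`

Two bonds carry this step: C7-H7 breaks and N6-H7 forms. The starting material is `O=[CH:2][N:6]1C[CH2:7]C1`, a four-membered ring whose nitrogen N6 bears a formyl group through C2. C7 is the ring carbon opposite N6, joined to it through a methylene group on either side. Moving H7 across the ring gives `O=[CH:2][NH+:6]1C[CH-:7]C1`, drawn with a positive charge on N6 and a negative charge on C7. The reacting atoms close a ring of four atoms at the saddle point.

What would one expect from the drawings alone? The forecaster reasoned that the product should be very costly: a carbanion at C7 with no neighbouring group to spread its charge, and a protonated nitrogen that can no longer share its lone pair with the formyl group. The hydrogen would also have to pass through a sharply bent bridge between two atoms that sit across a small ring, with the nitrogen lone pair poorly placed to receive it. From this the forecaster expected a very high barrier and a transition state lying late. That should mean a considerably stretched link from carbon to the hydrogen and an already fairly short contact from nitrogen to it, and the forecaster expected the breaking bond to be further along than the forming one.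

Now the geometry, optimised at B3LYP-D3(BJ)/def2-SVP in the gas phase. The saddle point shows N6-H7 at 1.14 Å and C7-H7 at 1.79 Å at the transition state. For the new bond, the forecast of 1.30 Å for N6-H7 came out 0.16 Å too long. For the old one, the forecast of 1.45 Å for C7-H7 came out 0.34 Å too short.

How far has each bond come? By bond order, C7-H7 has come 77% of the way from its reactant to its product Wiberg bond order, and N6-H7 has come 73% of the way from its reactant to its product Wiberg bond order. On the question of sequence, along the path C7-H7 and N6-H7 change together. As for the two bonds at the saddle point, the blind forecast that C7-H7 would be further along than N6-H7 at the transition state stays open: the calculation does not settle it.

Where does the charge go while the hydrogen moves? This level gives an IAO charge of -0.25 e on C7 at the reactant end of the path and an IAO charge of -0.46 e on C7 at the transition state.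

That leaves the cost of the climb. This level gives a barrier of 95.0 kcal/mol in electronic energy above the minimum at the reactant end of the path, and the step ends at a reaction energy of 92.4 kcal/mol in electronic energy. On the height, the forecast of 82.0 kcal/mol for the barrier in electronic energy came out 13.0 kcal/mol too low.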